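`CC(=O)N(C)[C:3]1=[C:5](C)[CH2:1][S:4](=O)(=O)[CH2:2]1`

Two bonds have to break, C1-S4 and C2-S4, and no bond forms between atoms that were apart. S4 leaves the five-membered ring of `CC(=O)N(C)[C:3]1=[C:5](C)[CH2:1][S:4](=O)(=O)[CH2:2]1`, which runs C3, C5, C1, S4, C2. C3 bears the amide nitrogen and C5 a methyl group. The other three bonds change their order: C1-C5 rises to a double bond, C3-C2 rises to a double bond, and C5-C3 drops to a single bond. What comes out is the diene `C=C(C)C(=C)N(C)C(C)=O` and sulfur dioxide, `O=S=O`.

The saddle point of this step and the minima on both sides were optimised at B3LYP-D3(BJ)/def2-SVP; every other level here is a single point on those geometries. How high is the barrier at the level of the geometry, and what lies between the two sides? What follows is electronic energy at B3LYP-D3(BJ)/def2-SVP in the gas phase wherever nothing else is named, with each barrier counted from the reactant at its lowest located minimum. For the loss of sulfur dioxide from this ring, the calculation gives a barrier of 22.8 kcal/mol in electronic energy above the reactant at its lowest located minimum at B3LYP-D3(BJ)/def2-SVP in the gas phase. Between the two sides stands a reaction energy of 10.2 kcal/mol in electronic energy between the separate, relaxed molecules of the two sides at B3LYP-D3(BJ)/def2-SVP in the gas phase.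

Which numbers belong to B3LYP-D3(BJ)/6-31G(d), the same functional with another basis set? On those geometries this level yields a barrier of 25.2 kcal/mol in electronic energy above the reactant at its lowest located minimum at B3LYP-D3(BJ)/6-31G(d)//B3LYP-D3(BJ)/def2-SVP in the gas phase. For the two ends of the step it has a reaction energy of 13.2 kcal/mol in electronic energy between the separate, relaxed molecules of the two sides at B3LYP-D3(BJ)/6-31G(d)//B3LYP-D3(BJ)/def2-SVP in the gas phase. Going from B3LYP-D3(BJ)/def2-SVP to B3LYP-D3(BJ)/6-31G(d)//B3LYP-D3(BJ)/def2-SVP, in electronic energy in the gas phase, raises the barrier, counted from the reactant at its lowest located minimum, by 2.4 kcal/mol.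

And with B3LYP-D3(BJ)/def2-TZVP, the third basis set of this series? Here the saddle point stands at a barrier of 28.1 kcal/mol in electronic energy above the reactant at its lowest located minimum at B3LYP-D3(BJ)/def2-TZVP//B3LYP-D3(BJ)/def2-SVP in the gas phase. The two ends are separated by a reaction energy of 14.2 kcal/mol in electronic energy between the separate, relaxed molecules of the two sides at B3LYP-D3(BJ)/def2-TZVP//B3LYP-D3(BJ)/def2-SVP in the gas phase. Going from B3LYP-D3(BJ)/def2-SVP to B3LYP-D3(BJ)/def2-TZVP//B3LYP-D3(BJ)/def2-SVP, in electronic energy in the gas phase, raises the barrier, counted from the reactant at its lowest located minimum, by 5.3 kcal/mol.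

Which numbers belong to M06-2X/6-31G(d), another functional? The computed result is a barrier of 32.1 kcal/mol in electronic energy above the reactant at its lowest located minimum at M06-2X/6-31G(d)//B3LYP-D3(BJ)/def2-SVP in the gas phase. Beside it stands a reaction energy of 16.5 kcal/mol in electronic energy between the separate, relaxed molecules of the two sides at M06-2X/6-31G(d)//B3LYP-D3(BJ)/def2-SVP in the gas phase. Going from B3LYP-D3(BJ)/def2-SVP to M06-2X/6-31G(d)//B3LYP-D3(BJ)/def2-SVP, in electronic energy in the gas phase, raises the barrier, counted from the reactant at its lowest located minimum, by 9.3 kcal/mol.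

How does that functional come out with the triple-zeta basis set, M06-2X/def2-TZVP? On the same geometries this level has a barrier of 34.1 kcal/mol in electronic energy above the reactant at its lowest located minimum at M06-2X/def2-TZVP//B3LYP-D3(BJ)/def2-SVP in the gas phase. For the two sides it gives a reaction energy of 17.3 kcal/mol in electronic energy between the separate, relaxed molecules of the two sides at M06-2X/def2-TZVP//B3LYP-D3(BJ)/def2-SVP in the gas phase. Going from B3LYP-D3(BJ)/def2-SVP to M06-2X/def2-TZVP//B3LYP-D3(BJ)/def2-SVP, in electronic energy in the gas phase, raises the barrier, counted from the reactant at its lowest located minimum, by 11.3 kcal/mol.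

One level remains. What does ωB97X-D/def2-SVP, a third functional, say of this saddle point? Its answer is a barrier of 32.1 kcal/mol in electronic energy above the reactant at its lowest located minimum at ωB97X-D/def2-SVP//B3LYP-D3(BJ)/def2-SVP in the gas phase. The two sides come out at a reaction energy of 14.5 kcal/mol in electronic energy between the separate, relaxed molecules of the two sides at ωB97X-D/def2-SVP//B3LYP-D3(BJ)/def2-SVP in the gas phase. Going from B3LYP-D3(BJ)/def2-SVP to ωB97X-D/def2-SVP//B3LYP-D3(BJ)/def2-SVP, in electronic energy in the gas phase, raises the barrier, counted from the reactant at its lowest located minimum, by 9.3 kcal/mol.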